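Study notes, groups on the reacting atoms come straight off the drawing: `CN(C)C(=O)[C@H:9]([CH3:4])[Se@:2](C)=[O:5]>>CN(C)C(=O)[CH:9]=[CH2:4].C[Se:2][OH:5]`. On the left stands one molecule, `[CH3:4][C@@H:9](C(=O)N(C)C)[Se@:2](C)=[O:5]`, and its C9 carries four things: the dimethylamide group through the carbonyl carbon, a methyl group whose carbon is C4, one hydrogen, and Se2. The step drawn here, read from left to right, is a selenoxide syn elimination.

Se2 carries three things as drawn: C9, a methyl group of its own, and O5 through a double bond. C9 and Se2 are both drawn as stereocentres. H4 is one of the three hydrogens on C4. Walking the chain from H4 to O5 takes four bonds: H4 to C4, C4 to C9, C9 to Se2, Se2 to O5.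

Five bonds change in this step. H4-O5 forms. H4-C4 breaks. C9-Se2 breaks. C4-C9 rises to a double bond. Se2-O5 drops to a single bond. The list holds no bond inside the dimethylamide group, and the bond from Se2 to its methyl group stays off it as well. At the saddle point the reacting atoms C9, C4, H4, O5 and Se2 form a ring of five atoms.

The right side holds two molecules. In `[CH2:4]=[CH:9]C(=O)N(C)C` what is new is the double bond between C4 and C9: C4 is now a methylene end, and C9 bears the dimethylamide group and one hydrogen. In `C[Se:2][OH:5]` what is new is the hydroxyl group: O5 bears the former H4, and Se2 bears its methyl group and O5 through single bonds.

B3LYP-D3(BJ)/def2-SVP for energies, geometries and harmonic frequencies alike, an ideal gas at 298.15 K and 1 atm; in this class one molecule passes through the saddle point, and barriers count from the reactant at its lowest located minimum. Added here are the changes in zero-point energy and thermal enthalpy and the entropy term, which is minus the temperature times the change in entropy. In electronic energy 20.5 kcal/mol, in free energy 16.1 kcal/mol: this reaction's correction comes to -4.4 kcal/mol. By itself the entropy term is -0.5 kcal/mol: on one molecule's way to the saddle point, translation and nearly all rotation stay as they were. Over 69 counted reactions of the class: a median of -3.6 kcal/mol, -4.3 kcal/mol to -3.0 kcal/mol for four in five; here it lies under that range. Taking 3.6 kcal/mol off the electronic barrier of each of these reactions gave the one in free energy to within 0.7 kcal/mol in at least four cases in five: the margin to keep. For this reaction the median correction gives 16.9 kcal/mol, the computed barrier 16.1 kcal/mol: a gap of 0.8 kcal/mol, outside the margin. B3LYP-D3(BJ)/def2-SVP puts this step's electronic barrier too low: on the same geometries ωB97M-V/def2-TZVP gives 28.3 kcal/mol.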